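Take the reaction as drawn, `C/[N:5]=[C:3](\C)[O:7][C:1](=O)c1ccc(Cl)cc1>>C[N:5]([C:3](C)=[O:7])[C:1](=O)c1ccc(Cl)cc1`, and read off which groups sit on and next to the reacting atoms. The step drawn here, read from left to right, is a Mumm rearrangement. What is the reactant? It is a single open-chain molecule with a methyl group on N5 and a second methyl group on C3. N5 and C3 are joined by a double bond. C3 also bears O7 through a single bond, and O7 leads on to C1. And what sits at C1? It is a carbonyl carbon: it carries its own doubly bonded oxygen and a benzene ring, and that ring bears a chlorine para to the point where C1 is attached. Read along the chain and you have four reacting atoms in a row: N5, C3, O7 and C1. Which groups stay as drawn? Both methyl groups, the carbonyl oxygen on C1 and the chlorinated ring keep their bonds on both sides of the arrow. Now the bonds that change. N5-C1 forms, and O7-C1 breaks. C3-O7 rises to a double bond, and C3-N5 drops to a single bond. What is new in the product? The para-chlorobenzoyl group now stands on N5, and O7 is a carbonyl oxygen on C3, which makes C3 the carbonyl carbon of an acetyl group. N5 bears three carbons, its methyl group, C3 and C1, and the product is an imide, an isomer of the reactant. Gas phase, electronic energies, barriers from the reactant at its lowest located minimum; the geometries come from B3LYP-D3(BJ)/def2-SVP. 22.4 kcal/mol at B3LYP/def2-SVP, 21.3 kcal/mol at B3LYP-D3(BJ)/def2-SVP: this step's barrier moves by -1.1 kcal/mol between the two. Its class, 96 steps computed alike, has a median of -0.9 kcal/mol for that change, with eight of ten from -1.9 kcal/mol to +0.3 kcal/mol: this step lies inside that span. For a next step of this class computed alike: add the class's median to the barrier at B3LYP/def2-SVP and allow for 1.2 kcal/mol: in eight of ten or more of these steps the sum lay that near the barrier at B3LYP-D3(BJ)/def2-SVP. This step's own sum, 21.5 kcal/mol, misses its barrier at B3LYP-D3(BJ)/def2-SVP by 0.2 kcal/mol: within the allowance; with nothing added the two barriers lie 1.1 kcal/mol apart; this step is one of the 96 steps counted.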